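Two bonds have to break across `c1ccc(-c2ccc([C:1]3=[CH:9][C:7](=[O:4])[C:8](=[O:5])[O:2]3)cc2)nc1>>c1ccc(-c2ccc([C:1]([CH:9]=[C:7]=[O:4])=[O:2])cc2)nc1.[C-:8]#[O+:5]`, O2-C8 and C8-C7, and the drawing shows none that forms. As drawn, from left to right, this step is a loss of carbon monoxide from a furan-2,3-dione to an alpha-oxoketene.

Let us read the reactant slowly. Its five-membered ring is made of O2, C1, C9, C7 and C8. C1 carries a phenyl ring, and that phenyl ring bears a pyridine ring. C7 and C8 are neighbouring carbonyl carbons, with O4 on C7 and O5 on C8. Cut O2-C8 and C8-C7, and C8 leaves the ring with O5 as carbon monoxide. The open chain keeps the rest of the atoms. In the drawn product, O2-C1 rises to a double bond, C9-C1 drops to a single bond, C7-C9 rises to a double bond, and C8-O5 rises to a triple bond.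

The saddle point and the minima on both sides were optimised at B3LYP-D3(BJ)/def2-SVP, and each other level here is a single point on those geometries. How high is the saddle point above the reactant? And how far does that number depend on the level we read it at?

For the energies on this board, what follows is electronic energy at B3LYP-D3(BJ)/def2-SVP in the gas phase wherever nothing else is named, with each barrier counted from the reactant at its lowest located minimum. We keep the geometries and take the first single point: in electronic energy in the gas phase, the change from B3LYP-D3(BJ)/def2-SVP to B3LYP/6-31G(d)//B3LYP-D3(BJ)/def2-SVP moves the barrier, counted from the reactant at its lowest located minimum, by 0.7 kcal/mol, which counts as about the same. Now the second single point, on those same geometries: in electronic energy in the gas phase, the change from B3LYP-D3(BJ)/def2-SVP to ωB97X-D/def2-SVP//B3LYP-D3(BJ)/def2-SVP raises the barrier, counted from the reactant at its lowest located minimum, by 4.5 kcal/mol.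

With the shifts on the board, we can write down the heights themselves, level by level. We begin at the level of the optimisation, where the ring opening has a barrier of 28.8 kcal/mol in electronic energy above the reactant at its lowest located minimum at B3LYP-D3(BJ)/def2-SVP in the gas phase. The first single point gives the step a barrier of 28.2 kcal/mol in electronic energy above the reactant at its lowest located minimum at B3LYP/6-31G(d)//B3LYP-D3(BJ)/def2-SVP in the gas phase. The second gives it a barrier of 33.3 kcal/mol in electronic energy above the reactant at its lowest located minimum at ωB97X-D/def2-SVP//B3LYP-D3(BJ)/def2-SVP in the gas phase.

Now we turn to the far end of the path, with the open chain and the carbon monoxide apart from each other. What separates the two sides of the arrow at these three levels? Taking the levels in the order we have just used, the step has a reaction energy of 22.9 kcal/mol in electronic energy between the separate, relaxed molecules of the two sides at B3LYP-D3(BJ)/def2-SVP in the gas phase. The first single point gives a reaction energy of 20.2 kcal/mol in electronic energy between the separate, relaxed molecules of the two sides at B3LYP/6-31G(d)//B3LYP-D3(BJ)/def2-SVP in the gas phase. The second gives a reaction energy of 22.8 kcal/mol in electronic energy between the separate, relaxed molecules of the two sides at ωB97X-D/def2-SVP//B3LYP-D3(BJ)/def2-SVP in the gas phase. Outside that comparison, ωB97M-V/def2-TZVP, which benchmarks usually find more accurate, gives this step a barrier of 28.4 kcal/mol and a reaction energy of +14.6 kcal/mol on the same geometries.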